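I read this scheme the way I read any other, group by group: `C[CH:9]=[N+:4]=[N-:8].Fc1cccc(C[C:7]#[CH:2])c1>>C[C@H:9]1[N:4]=[N:8][CH:2]=[C:7]1Cc1cccc(F)c1`. On the left, C9 is the carbon of the diazo unit. It carries a methyl group and one hydrogen, and it is joined to N4, which has the positive formal charge, with N8, the negative end, beyond it. On the alkyne, C2 is the bare end and carries only its hydrogen. C7 carries a methylene link to a benzene ring, and that ring has a fluorine meta to the link. On the right, the two molecules have become one ring of five atoms: C9, N4, N8, C2 and C7. The methyl group stays on C9 and the methylene link stays on C7. Two bonds form, C9-C7 and N8-C2. C9-N4 drops to a single bond, and C7-C2, a triple bond on the left, is drawn double on the right. The step drawn here, read from left to right, is a 1,3-dipolar cycloaddition of a diazo compound to an alkyne.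

The saddle point and the minima on both sides were optimised at B3LYP-D3(BJ)/def2-SVP in the gas phase, and at that saddle point the reacting atoms form a ring of five atoms. Every other level here is a single point on those geometries. How high is the barrier to this ring closure, and how far does that number differ from level to level? And what separates the two ends of the path?

The level is B3LYP-D3(BJ)/def2-SVP in the gas phase and the energies are given in electronic energy, unless something else is named; a barrier is counted from the complex of the two partners. The optimisation level itself gives a barrier in electronic energy above the complex of the two partners at B3LYP-D3(BJ)/def2-SVP in the gas phase that comes to 16.8 kcal/mol. The single points open with a barrier in electronic energy above the complex of the two partners at M06-2X/6-31G(d)//B3LYP-D3(BJ)/def2-SVP in the gas phase that comes to 18.4 kcal/mol. Next in line stands a barrier in electronic energy above the complex of the two partners at M06-2X/def2-TZVP//B3LYP-D3(BJ)/def2-SVP in the gas phase that comes to 20.3 kcal/mol. A further single point yields a barrier in electronic energy above the complex of the two partners at ωB97X-D/def2-SVP//B3LYP-D3(BJ)/def2-SVP in the gas phase that comes to 19.5 kcal/mol. The list closes with a barrier in electronic energy above the complex of the two partners at ωB97M-V/def2-TZVP//B3LYP-D3(BJ)/def2-SVP in the gas phase that comes to 18.9 kcal/mol.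

Now the two ends of the path, level by level in the same order. The optimisation level puts down a reaction energy in electronic energy between the minima at the two ends of the path at B3LYP-D3(BJ)/def2-SVP in the gas phase that comes to -50.7 kcal/mol. The opening single point brings a reaction energy in electronic energy between the minima at the two ends of the path at M06-2X/6-31G(d)//B3LYP-D3(BJ)/def2-SVP in the gas phase that comes to -56.2 kcal/mol. Next stands a reaction energy in electronic energy between the minima at the two ends of the path at M06-2X/def2-TZVP//B3LYP-D3(BJ)/def2-SVP in the gas phase that comes to -49.5 kcal/mol. Then comes a reaction energy in electronic energy between the minima at the two ends of the path at ωB97X-D/def2-SVP//B3LYP-D3(BJ)/def2-SVP in the gas phase that comes to -56.9 kcal/mol. The closing entry is a reaction energy in electronic energy between the minima at the two ends of the path at ωB97M-V/def2-TZVP//B3LYP-D3(BJ)/def2-SVP in the gas phase that comes to -54.4 kcal/mol.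

What does each single point do to the barrier, set against the optimisation level? Taking them in the same order, in electronic energy in the gas phase, the change from B3LYP-D3(BJ)/def2-SVP to M06-2X/6-31G(d)//B3LYP-D3(BJ)/def2-SVP raises the barrier, counted from the complex of the two partners, by 1.6 kcal/mol. At the next entry, in electronic energy in the gas phase, the change from B3LYP-D3(BJ)/def2-SVP to M06-2X/def2-TZVP//B3LYP-D3(BJ)/def2-SVP raises the barrier, counted from the complex of the two partners, by 3.5 kcal/mol. Moving on, in electronic energy in the gas phase, the change from B3LYP-D3(BJ)/def2-SVP to ωB97X-D/def2-SVP//B3LYP-D3(BJ)/def2-SVP raises the barrier, counted from the complex of the two partners, by 2.7 kcal/mol. And for the closing entry, in electronic energy in the gas phase, the change from B3LYP-D3(BJ)/def2-SVP to ωB97M-V/def2-TZVP//B3LYP-D3(BJ)/def2-SVP raises the barrier, counted from the complex of the two partners, by 2.1 kcal/mol.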